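`CCC[C:4]([C:1](C)=[CH2:3])=[N+:8]=[N-:7]`

Student: Which bonds change in this step, and what should I allow for when its barrier comes from two kinds of calculation?

Tutor: Start from the drawing, with a propyl chain on the diazo carbon C4 and a methyl group on its neighbour C1: `CCC[C:4]([C:1](C)=[CH2:3])=[N+:8]=[N-:7]>>CCC[C:4]1=[C:1](C)[CH2:3][N:7]=[N:8]1`. As drawn, from left to right, this step is a 1,5-electrocyclisation of a vinyldiazo compound to a 3H-pyrazole. The diazo group is attached to C4 through N8, and N7 is its terminal nitrogen, carrying the formal negative charge as drawn. C1 also bears the methylene end C3 through a double bond. N7 and C3 are the atoms that meet: C3-N7 forms. C3-C1 and C4-N8 drop to single bonds, and C1-C4 rises to a double bond. The product is a five-membered ring with both nitrogens in it, and C3 now bears N7 beside its two hydrogens.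

Geometries from B3LYP-D3(BJ)/def2-SVP; on them electronic energies in the gas phase, barriers from the reactant at its lowest located minimum. Between B3LYP/def2-SVP and B3LYP-D3(BJ)/def2-SVP this step's barrier moves by -0.1 kcal/mol: from 25.4 kcal/mol to 25.3 kcal/mol. Computed alike, 99 steps of its class show a median move of -0.3 kcal/mol; eight of ten of those steps lie between -0.7 kcal/mol and 0.0 kcal/mol: this step lies inside that span. In the median the class hardly moves, by -0.3 kcal/mol: what matters is the allowance; the class's median added to the barrier at B3LYP/def2-SVP estimates the barrier at B3LYP-D3(BJ)/def2-SVP for a next step computed alike, 0.4 kcal/mol being the allowance: the sum lay that near in eight of ten or more of the steps counted. Left as they are, this step's two barriers are 0.1 kcal/mol apart; once the median is added the distance is 0.2 kcal/mol (the sum: 25.1 kcal/mol): within the allowance; for this one step adding the median widens the miss. The 99 steps counted include this step.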